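`C/[N+:1]([CH2-:10])=[CH:3]/[C:9](C)=[O:4].c1cc([C:5]#[CH:2])co1`

Look at the two bonds to be made, C3-C2 and C10-C5, in this reaction: `C/[N+:1]([CH2-:10])=[CH:3]/[C:9](C)=[O:4].c1cc([C:5]#[CH:2])co1>>C[N:1]1[CH2:10][C:5](c2ccoc2)=[CH:2][C@@H:3]1[C:9](C)=[O:4]`. The step drawn here, read from left to right, is a 1,3-dipolar cycloaddition of an azomethine ylide to an alkyne. What do you see on the left? The ylide has a positive formal charge on N1 and a negative one on C10, a methylene end. N1 also carries a methyl group and a double bond to C3. C3 holds one hydrogen and an acetyl group, whose carbonyl carbon is C9 and whose oxygen is O4. And its partner? That is a terminal alkyne: C2 bears hydrogen, and C5 bears a furan ring, joined through a ring carbon one atom removed from the ring oxygen. Now pair the ends. C3 forms a new bond to C2, and C10 forms a new bond to C5. C2-C5, triple in the alkyne, is a double bond in the product. N1 and C3 are singly bonded there, and both formal charges are gone. What ring do you get? A five-membered ring of N1, C10, C5, C2 and C3, and C3 is now a stereocentre. The level is B3LYP-D3(BJ)/def2-SVP throughout, and the kind of energy is electronic; each barrier stands above the separated molecules; the structures are the gas-phase ones throughout, and a solvent model is laid on them in single-point calculations. This step's barrier stands at 4.0 kcal/mol in the gas phase and at 5.5 kcal/mol in a conductor-like polarizable continuum model of toluene; that makes a shift of +1.5 kcal/mol. Looking at all 208 counted steps of this class, this change of medium moves the barrier by +1.5 kcal/mol in the median; +1.0 kcal/mol to +1.8 kcal/mol covers eight of ten steps; this step, itself not counted, lies within that span. For a further step that belongs to this class, the estimate of the barrier in the conductor-like model of toluene is the value in the gas phase plus 1.5 kcal/mol; the margin that goes with the estimate is 0.5 kcal/mol (so far does the span reach from its median); the margin speaks of the shift alone and leaves open whether the continuum model is right. Put to this step, the rule gives 4.0 kcal/mol plus 1.5 kcal/mol, or 5.5 kcal/mol: to the tenth the barrier computed in the conductor-like model of toluene; had nothing been added, 1.5 kcal/mol would lie between the two.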